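`CC(C)C/[CH:9]=[CH:1]/[CH2:3][SiH:2](C)C`

Student: What does swapping the isobutyl group on C9 for a phenoxy group do to this silicon shift?

Tutor: Begin with the bonds that have to be made and broken, and look at them in the isobutyl member as drawn: `CC(C)C/[CH:9]=[CH:1]/[CH2:3][SiH:2](C)C>>CC(C)C[C@H:9]([CH:1]=[CH2:3])[SiH:2](C)C`. Here Si2-C9 forms and Si2-C3 breaks. In the same step, C3-C1 rises to a double bond and C1-C9 drops to a single bond. The phenoxy member has the same list of bond changes: `C[SiH:2](C)[CH2:3]/[CH:1]=[CH:9]/Oc1ccccc1>>C[SiH:2](C)[C@H:9](Oc1ccccc1)[CH:1]=[CH2:3]`. Both reactants carry the same silicon group, with its two methyl groups and its hydrogen, on the same three-carbon chain C3, C1, C9. Only the group on C9 differs: isobutyl is attached through a carbon atom, phenoxy through an oxygen atom. C9 gains a bond, and the varied group sits directly on it.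

Three questions are open. How high is the barrier in each member? At the transition state, how do Si2-C9, at the changed atom, and Si2-C3, at the other end of the chain, compare between the members? And where does each step end?

For the energies, barriers are counted from the reactant at its lowest located minimum; unless something else is named they are given in electronic energy, in the gas phase, at ωB97M-V/def2-TZVP//B3LYP-D3(BJ)/def2-SVP. Now for the swap itself: going from the isobutyl member to the phenoxy member raises the barrier in electronic energy above the reactant at its lowest located minimum at ωB97M-V/def2-TZVP//B3LYP-D3(BJ)/def2-SVP in the gas phase by 2.8 kcal/mol, from 48.9 kcal/mol to 51.7 kcal/mol.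

Next come the two transition states. For how far each bond has come, the bond orders are of Wiberg's kind, in the IAO basis, at B3LYP-D3(BJ)/def2-SVP. The varied group stands on C9. The bond to ask about next is Si2-C9, the new bond at that atom. What does the calculation find there, and for the progress of the two bonds overall? The two members are about the same in the Si2-C9 distance, the mean share of their change in bond order that the two forming and breaking bonds have made and the synchronicity, all at the transition state.

Now take Si2-C3, the bond that breaks at the other end of the chain. How long is it in each member? Si2-C3 at the transition state of the isobutyl member, 2.35 Å, is shorter than that bond at the transition state of the phenoxy member, 2.40 Å.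

How do the two bonds stand against each other within one member? In the isobutyl member, Si2-C9 at the transition state of the isobutyl member, 2.36 Å, and Si2-C3, 2.35 Å, are about the same, and at the transition state of the isobutyl member, Si2-C3 is further along than Si2-C9. Turning to the phenoxy member, Si2-C3 at the transition state of the phenoxy member, 2.40 Å, is longer than Si2-C9, 2.36 Å, and Si2-C3 is further along than Si2-C9 at the transition state of the phenoxy member.

Where do these saddle points stand on the path? The transition state is central in both members.

The steps end at `[CH2:3]=[CH:1][C@@H:9](CC(C)C)[SiH:2](C)C` and `[CH2:3]=[CH:1][C@@H:9](Oc1ccccc1)[SiH:2](C)C`, with silicon now on C9 and a new double bond at the end of the chain. For these two ends, the reaction energy in electronic energy between the separate, relaxed molecules of the two sides at ωB97M-V/def2-TZVP//B3LYP-D3(BJ)/def2-SVP in the gas phase for the isobutyl member, 2.6 kcal/mol, is lower than that for the phenoxy member, 3.8 kcal/mol.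

A second pair of barriers closes the answer: the barrier in electronic energy above the reactant at its lowest located minimum at B3LYP-D3(BJ)/def2-SVP in the gas phase for the isobutyl member, 51.3 kcal/mol, is lower than that for the phenoxy member, 53.1 kcal/mol.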